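For the step `C/[CH:8]=[CH:3]/[CH:1]=[CH:2]\[C:4](C(F)(F)F)=[C:9]=O>>C[C@H:8]1[CH:3]=[CH:1][CH:2]=[C:4](C(F)(F)F)[C:9]1=O`, which bonds between the labelled atoms are made and broken, and what barrier does the calculation give for it among steps of its class?

As drawn, from left to right, this step is a six-electron ring closure of a dienylketene to a cyclohexa-2,4-dienone.

The bond to be made is C9-C8, and no bond is drawn as broken outright. Alongside it, C9-C4, C3-C8 and C2-C1 each drop to a single bond, while C1-C3 and C4-C2 each rise to a double bond. The reactant is an open chain. C9 is the ketene carbon, double-bonded to oxygen and to C4. C4 carries the trifluoromethyl group and is singly bonded to C2. The chain runs on through C2, C1 and C3 to C8, with C2-C1 and C3-C8 drawn as double bonds and C1-C3 as the single bond between them. C2-C1 is drawn cis, with C4 and C3 on the same side, and C3-C8 is drawn trans. C8 bears a methyl group and one hydrogen. New in the product is a six-membered carbon ring: C9 is now a ring ketone carbon, C8 a saturated stereocentre, and C4 a ring alkene carbon.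

Both barriers are electronic energies in the gas phase, counted from the reactant at its lowest located minimum, on geometries from B3LYP-D3(BJ)/def2-SVP. The barrier of this step: 8.7 kcal/mol at B3LYP-D3(BJ)/def2-SVP; 10.2 kcal/mol at B3LYP-D3(BJ)/def2-TZVP; the move, +1.5 kcal/mol. In its class the 127 steps computed alike have a median move of +1.3 kcal/mol; eight of ten are found in the span from +0.9 kcal/mol to +1.9 kcal/mol: this step lies inside that span. Take what B3LYP-D3(BJ)/def2-SVP gives for the barrier of a next step computed alike, add the class's median, and the result estimates the B3LYP-D3(BJ)/def2-TZVP barrier within an allowance of 0.6 kcal/mol: it held in eight of ten or more of these steps. This step's own barriers, 8.7 kcal/mol at B3LYP-D3(BJ)/def2-SVP and 10.2 kcal/mol at B3LYP-D3(BJ)/def2-TZVP, differ by 1.5 kcal/mol; the sum comes to 10.0 kcal/mol with the median, 0.2 kcal/mol away: within the allowance. The 127 steps counted include this step.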